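We have on the board a short chain: a hydrazone whose imine carbon carries one hydrogen and is joined to a formally anionic carbon, which in turn is doubly bonded to a cationic amino nitrogen. The product is an alkyne with an amino group at one end and a hydrazine group at the other.

`[CH:5](/[C-:7]=[NH2+:9])=[N:4]/[NH2:1]>>[NH:4]([C:5]#[C:7][NH2:9])[NH2:1]`

A hydrogen goes from carbon to the neighbouring nitrogen: N4-H5 forms and C5-H5 breaks.

In e, and in the order reactant end of the path, transition state, product end, the named atoms bear these IAO charges, at B3LYP-D3(BJ)/def2-SVP: N9 -0.33, -0.38, -0.46; C7 -0.22, -0.12, -0.05; C5 -0.13, -0.16, -0.08; H5 0.09, 0.25, 0.27; N4 -0.10, -0.19, -0.23; N1 -0.32, -0.41, -0.45.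

H5 is the hydrogen that sits on the imine carbon C5 in the drawing and ends up on N4, the hydrazone nitrogen next door; in the calculation, on the way to the transition state H5 has become more positive by 0.16 e: the largest such shift among the named atoms.

Most of the shift in charge on the named atoms is done by the transition state.

Once more in the order reactant end of the path, transition state, product end, the bonds that change have these Wiberg orders (IAO basis, at B3LYP-D3(BJ)/def2-SVP): N4-H5 0.01, 0.41, 0.89; C5-H5 0.92, 0.43, 0.00; N9-C7 1.58, 1.41, 1.23; C5-C7 1.21, 1.87, 2.47; N4-C5 1.61, 1.30, 1.22; N4-N1 1.31, 1.12, 1.00.

H5, C5 and N4 make up the three-membered ring of the transition state, with H5 bridging the two atoms it travels between. For N4-H5 and C5-H5, the two edges of that ring that meet at the hydrogen, we read that the bonds that form or break have come about equally far at the transition state: between 45% and 54% of their change in bond order.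

A synchronicity of 1 would mean that the bonds that form or break (N4-H5 and C5-H5) have all gone through the same share of their change in bond order at the transition state; it is 0.91, and the bonds that only change their order are not counted in it.

For this passage of H5 from C5 to N4 within the hydrazone unit, the computed path has a barrier in electronic energy above the minimum at the reactant end of the path at ωB97M-V/def2-TZVP//B3LYP-D3(BJ)/def2-SVP in the gas phase that comes to 64.4 kcal/mol.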